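The question asks how high the barrier of the step `F[C:3]1=[CH:5][CH:6]=[CH:8][CH2:2][S:7]1>>F[C:3](/[CH:5]=[CH:6]\[CH:8]=[CH2:2])=[S:7]` is, and what that number means once a kind of energy and a starting point are chosen.

The drawn ring has six atoms, one of them sulfur. Fluorine sits on C3, which is bonded to S7 and, by a double bond, to C5. On the other side of S7 stands C2, a methylene carbon bonded to C8. A second ring double bond joins C6 and C8.

As drawn, from left to right, this step is a six-electron ring opening of a 2H-thiopyran, in which the bond from sulfur to the saturated ring carbon breaks, to an open-chain thiocarbonyl compound with a cis middle double bond. As drawn, S7-C2 breaks, S7-C3 rises to a double bond, C5-C3 drops to a single bond, C6-C5 rises to a double bond, C8-C6 drops to a single bond and C2-C8 rises to a double bond.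

From the structures one would expect the new thiocarbonyl group to decide the energetics. The forecaster reasoned that a carbon-sulfur double bond is a poor pi bond, so the ring should be the lower-energy form and the opening should cost energy. The forecaster expected the fluorine on C3 to moderate that cost through its lone pairs and polarization. It also expected some conjugation of the diene with the thiocarbonyl to help the open form. For the barrier, the forecaster judged the breaking bond to be an ordinary carbon-sulfur single bond. The conjugated array should stay intact at the saddle point, and the barrier should sit above the reaction energy by an intrinsic cost.

Unless something else is named, barriers are counted from the reactant at its lowest located minimum and given in electronic energy, in the gas phase, at ωB97M-V/def2-TZVP//B3LYP-D3(BJ)/def2-SVP.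

The calculation gives a barrier of 28.3 kcal/mol at ωB97M-V/def2-TZVP//B3LYP-D3(BJ)/def2-SVP in the gas phase, in electronic energy, above the reactant at its lowest located minimum. The blind forecast of 31.0 kcal/mol for the barrier in electronic energy above the reactant at its lowest located minimum at ωB97M-V/def2-TZVP//B3LYP-D3(BJ)/def2-SVP in the gas phase proved 2.7 kcal/mol too high.

The next kind of energy brings a barrier of 27.1 kcal/mol at ωB97M-V/def2-TZVP//B3LYP-D3(BJ)/def2-SVP in the gas phase, in electronic energy with zero-point energy, above the reactant at its lowest located minimum. The step also shows a barrier of 27.0 kcal/mol at ωB97M-V/def2-TZVP//B3LYP-D3(BJ)/def2-SVP in the gas phase, in enthalpy, above the reactant at its lowest located minimum.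

The free energy of activation is the difference in free energy between the transition state and the reactant from which the step starts.

That quantity comes out as a barrier of 27.0 kcal/mol at ωB97M-V/def2-TZVP//B3LYP-D3(BJ)/def2-SVP in the gas phase, in free energy (harmonic, 1 atm), above the reactant at its lowest located minimum. The treatment of low modes brings a barrier of 27.0 kcal/mol at ωB97M-V/def2-TZVP//B3LYP-D3(BJ)/def2-SVP in the gas phase, in free energy (low modes after Grimme, 1 atm), above the reactant at its lowest located minimum. The standard state is the last choice, and it yields a barrier of 27.0 kcal/mol at ωB97M-V/def2-TZVP//B3LYP-D3(BJ)/def2-SVP in the gas phase, in free energy (harmonic, 1 M), above the reactant at its lowest located minimum. The same choice joined to the low-mode treatment yields a barrier of 27.0 kcal/mol at ωB97M-V/def2-TZVP//B3LYP-D3(BJ)/def2-SVP in the gas phase, in free energy (low modes after Grimme, 1 M), above the reactant at its lowest located minimum.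

The count can also begin at a starting point of its own, which gives a barrier of 28.3 kcal/mol at ωB97M-V/def2-TZVP//B3LYP-D3(BJ)/def2-SVP in the gas phase, in electronic energy, above the minimum at the reactant end of the path.

The step leads to the open chain. It has a reaction energy of 10.7 kcal/mol at ωB97M-V/def2-TZVP//B3LYP-D3(BJ)/def2-SVP in the gas phase, in electronic energy, between the reactant and the product, each at its lowest located minimum. The blind forecast of 9.0 kcal/mol for the reaction energy in electronic energy between the reactant and the product, each at its lowest located minimum at ωB97M-V/def2-TZVP//B3LYP-D3(BJ)/def2-SVP in the gas phase proved 1.7 kcal/mol too low, which counts as a hit. The path has a reaction energy of 18.3 kcal/mol at ωB97M-V/def2-TZVP//B3LYP-D3(BJ)/def2-SVP in the gas phase, in electronic energy, between the minima at the two ends of the path. The same pair of minima has a reaction energy of 11.8 kcal/mol at B3LYP-D3(BJ)/def2-SVP in the gas phase, in electronic energy, between the minima at the two ends of the path.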